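What bonds have to be made and broken in `C=CC[N+:1](=[CH2:4])[O-:8].C[C:5]#[CH:7]>>C=CC[N:1]1[CH2:4][C:5](C)=[CH:7][O:8]1`, and what barrier goes with that step?

Two bonds have to be made, C4-C5 and O8-C7. Two others change order as drawn: C4-N1 drops to a single bond, and C5-C7 goes from a triple bond to a double bond. The step drawn here, read from left to right, is a 1,3-dipolar cycloaddition of a nitrone to an alkyne.

Let us take the molecules one at a time, starting with the nitrone. Its nitrogen, N1, carries a formal positive charge and three substituents: an allyl group, attached through its methylene carbon; O8, which carries a formal negative charge; and C4, a methylene end joined to N1 by a double bond. The carbon-carbon double bond of the allyl group bears no label and stands unchanged in the product as drawn. The nitrone thus offers two reacting ends, C4 and O8, with N1 between them.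

The partner is propyne, and its triple bond joins C5 and C7. C5 is the internal alkyne carbon and bears the methyl group. C7 is the terminal carbon and bears a hydrogen atom. The pairing as drawn joins the methylene end C4 to the methyl-bearing C5, and O8 to the hydrogen-bearing C7.

The product is a neutral molecule with a new ring through N1, C4, C5, C7 and O8. That ring holds a carbon-carbon double bond with the methyl group on C5 and the hydrogen on C7, C4 is now a ring methylene, and N1 still bears the allyl group.

Geometries from B3LYP-D3(BJ)/def2-SVP; on them electronic energies in the gas phase, barriers from the separated molecules. Between B3LYP-D3(BJ)/def2-SVP and ωB97M-V/def2-TZVP this step's barrier moves by +4.8 kcal/mol: from 10.3 kcal/mol to 15.1 kcal/mol. Over 194 steps of the class, computed alike, that change has a median of +4.8 kcal/mol; its middle eight tenths run from +3.5 kcal/mol to +5.6 kcal/mol: this step lies inside that span. A next step of this class computed alike: its barrier at B3LYP-D3(BJ)/def2-SVP plus the class's median, give or take 1.3 kcal/mol, is what to expect at ωB97M-V/def2-TZVP: it held in eight of ten or more of these steps. For this step too the sum came within the allowance: 15.1 kcal/mol, 0.0 kcal/mol from its barrier at ωB97M-V/def2-TZVP.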